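`C[C:6]#[N+:2][N-:1][C:8](c1c(F)c(F)c(F)c(F)c1F)=[O:9]`

What does it cost to join C6 to O9? The step as drawn: `C[C:6]#[N+:2][N-:1][C:8](c1c(F)c(F)c(F)c(F)c1F)=[O:9]>>C[c:6]1[n:2][n:1][c:8](-c2c(F)c(F)c(F)c(F)c2F)[o:9]1`. As drawn, from left to right, this step is a ring closure of an N-acyl nitrile imine to a 1,3,4-oxadiazole.

Reading the left side along the chain: a methyl group on C6, C6 triple-bonded to N2, which carries the formal plus charge, N2 bonded to N1, which carries the formal minus charge, then N1 bonded to the carbonyl carbon C8. O9 is double-bonded to C8, and a pentafluorophenyl ring sits on C8 as well. The product has a five-membered ring. Its members run C6, N2, N1, C8, O9, and the methyl group and the pentafluorophenyl ring stay on C6 and C8. One bond forms: C6-O9 closes the ring. C8-O9 drops to a single bond, C6-N2 drops from a triple to a double bond, and N1-C8 rises to a double bond. Open questions for the saddle point: how wide is the gap between C6 and O9 there, how far have the neighbouring bonds moved, and does charge shift at either end of the new bond?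

By bond order is meant the Wiberg bond order in the IAO basis, by charge the IAO charge, at B3LYP-D3(BJ)/def2-SVP. The optimised structures give a C6-O9 distance of 2.30 Å at the transition state and a C6-O9 distance of 1.36 Å at the product end of the path. The saddle point has C6-O9 with a bond order of 0.21 at the transition state. C6-O9 has made 16% of its change in bond order. The neighbouring bonds show C8-O9 with a bond order of 1.60, N1-C8 with a bond order of 1.26 and C6-N2 with a bond order of 2.28. The transition state is early, and the path runs in one stage.

Now the two ends of the new bond. O9 shows a charge of -0.46 e on O9 at the reactant end of the path and a charge of -0.46 e on O9 at the transition state. C6 shows a charge of 0.12 e on C6 at the reactant end of the path and a charge of 0.21 e on C6 at the transition state.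

Back to the price of the closure. What follows is free energy (harmonic, 1 atm) at ωB97M-V/def2-TZVP on geometries from B3LYP-D3(BJ)/def2-SVP in the gas phase wherever nothing else is named, with each barrier counted from the minimum at the reactant end of the path. The climb comes out as a 5.9 kcal/mol barrier in free energy (harmonic, 1 atm) above the minimum at the reactant end of the path at ωB97M-V/def2-TZVP//B3LYP-D3(BJ)/def2-SVP in the gas phase. The step ends with a reaction energy in free energy (harmonic, 1 atm) between the minima at the two ends of the path at ωB97M-V/def2-TZVP//B3LYP-D3(BJ)/def2-SVP in the gas phase that comes to -35.0 kcal/mol.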